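Student: How high is the barrier for this allyl transfer, and how does the number depend on the level that is named with it?

Tutor: Let us begin with the structures. The first reactant is `C1CO[B:2]([CH2:3][CH:1]=[CH2:8])O1`. Its boron atom B2 sits in a five-membered ring between two oxygen atoms, and outside that ring it carries an allyl group: the methylene carbon C3 is bonded to B2, then comes C1, then the terminal methylene carbon C8. The second reactant is `C[CH:4]=[O:9]`, where the carbonyl carbon C4 bears a methyl group and a hydrogen and is doubly bonded to O9. The product is `C[C@H:4]([CH2:8][CH:1]=[CH2:3])[O:9][B:2]1OCCO1`.

Reading one side against the other gives the bond changes. C8-C4 forms and B2-O9 forms, while C3-B2 breaks. C1-C3 rises to a double bond, C8-C1 drops to a single bond, and O9-C4 drops to a single bond. At the saddle point the reacting atoms form a ring of six atoms, in a chair shape. This saddle point and the minima on both sides were optimised at B3LYP-D3(BJ)/def2-SVP; every other level is a single point on those geometries.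

A word on conventions: energies are given in electronic energy at B3LYP-D3(BJ)/def2-SVP in the gas phase, unless something else is named, and a barrier is counted from the separated molecules.

What does each change of level do to the barrier? With the basis set alone exchanged, going from B3LYP-D3(BJ)/def2-SVP to B3LYP-D3(BJ)/def2-TZVP//B3LYP-D3(BJ)/def2-SVP, in electronic energy in the gas phase, raises the barrier, counted from the separated molecules, by 6.3 kcal/mol. Next, going from B3LYP-D3(BJ)/def2-SVP to M06-2X/6-311+G(d,p)//B3LYP-D3(BJ)/def2-SVP, in electronic energy in the gas phase, raises the barrier, counted from the separated molecules, by 3.9 kcal/mol. Then, going from B3LYP-D3(BJ)/def2-SVP to ωB97X-D/def2-SVP//B3LYP-D3(BJ)/def2-SVP, in electronic energy in the gas phase, raises the barrier, counted from the separated molecules, by 3.1 kcal/mol. As the final case, going from B3LYP-D3(BJ)/def2-SVP to ωB97X-D/def2-TZVP//B3LYP-D3(BJ)/def2-SVP, in electronic energy in the gas phase, raises the barrier, counted from the separated molecules, by 8.5 kcal/mol.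

How high, then, are the barriers themselves? In that order of levels, on the geometries optimised at B3LYP-D3(BJ)/def2-SVP, the saddle point's and those of the minima on both sides, the barrier in electronic energy above the separated molecules in the gas phase comes to 1.0 kcal/mol at B3LYP-D3(BJ)/def2-SVP, 7.3 kcal/mol at B3LYP-D3(BJ)/def2-TZVP, 4.9 kcal/mol at M06-2X/6-311+G(d,p), 4.1 kcal/mol at ωB97X-D/def2-SVP and 9.5 kcal/mol at ωB97X-D/def2-TZVP.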